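`O=c1o[cH:2][cH:5][cH:6][cH:8]1.C1CC1[CH:9]=[CH2:3]>>O=C1O[C@@H:2]2[CH:5]=[CH:6][C@H:8]1[C@@H:9](C1CC1)[CH2:3]2`

`O=c1o[cH:2][cH:5][cH:6][cH:8]1.CC(=O)N[CH:9]=[CH2:3]>>CC(=O)N[C@@H:9]1[C@H:8]2C(=O)O[C@H:2]([CH:5]=[CH:6]2)[CH2:3]1`

As drawn, from left to right, either reaction is a Diels-Alder reaction of a 2-pyrone with an alkene.

What stays the same in both reactions is the pyrone and the reacting end of the alkene. The pyrone is a six-membered ring built from a carbonyl carbon, a ring oxygen and the four carbons C2, C5, C6 and C8. C2 carries the ring oxygen, C8 carries the carbonyl carbon, and the ring's drawn double bonds are C5-C2 and C8-C6. On the alkene, C3 is a methylene end with no substituent in either reaction, and C9 is the carbon joined to it. In both the cyclopropyl member and the acetamido member, two bonds form: C8-C9 and C2-C3. No bond breaks as drawn. C5-C2, C8-C6 and C9-C3 each drop to a single bond, and C6-C5 rises to a double bond. The one group that changes stands on C9, an end of the new bond C8-C9. The cyclopropyl member has a three-membered carbon ring there, attached through one of its carbons. The acetamido member has a nitrogen there, which carries a hydrogen and an acetyl group. Each product is a bridged bicycle: a new six-membered carbon ring, C2, C5, C6, C8, C9 and C3, spanned between C2 and C8 by the intact ester link.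

No lower barrier is named where the two lie within 1.0 kcal/mol; the energies in both media rest on the geometries optimised in the gas phase; either member's barrier starts from the separated molecules; the numbers compared are electronic energies at B3LYP-D3(BJ)/def2-SVP.

In the gas phase the barrier is 16.4 kcal/mol for the cyclopropyl member and 15.7 kcal/mol for the acetamido member; the gap, 0.7 kcal/mol, is too close to call.

In a conductor-like polarizable continuum model of acetonitrile one finds a barrier of 16.5 kcal/mol for the cyclopropyl member and of 14.9 kcal/mol for the acetamido member; the gap is 1.6 kcal/mol, and the lower barrier is the acetamido member's.

Between the gas phase and the conductor-like model of acetonitrile the two barriers move by +0.1 kcal/mol (the cyclopropyl member) and -0.8 kcal/mol (the acetamido member); the acetamido member's barrier less the cyclopropyl member's makes a gap of -0.7 kcal/mol before the change and of -1.6 kcal/mol after, a move of 0.9 kcal/mol.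

For the 178 pairs counted in this class, which 125 reactions make up, the sizes of the moves have these medians: 0.6 kcal/mol for a barrier, 0.7 kcal/mol for a gap; for eight of ten gaps the move is 1.2 kcal/mol or less; among the 128 pairs with a called gap in the gas phase the order is the same in the conductor-like model of acetonitrile for 111, the other way round for none and too close to call for 17; this pair is among those counted.

If a further pair of this class is in question, the gap in the gas phase stands for the gap in the conductor-like model of acetonitrile, give or take 1.2 kcal/mol in eight cases of ten; a barrier's own median move, 0.6 kcal/mol, does not exceed a gap's 0.7 kcal/mol; these numbers leave aside how near the continuum model comes to the truth.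

This pair's gap moves by 0.9 kcal/mol, within the allowance of 1.2 kcal/mol; too close to call in the gas phase, the pair's order is called in the conductor-like model of acetonitrile: the acetamido member has the lower barrier.

How often such an estimate holds was counted on some computed cases of the class; for further cases it may hold less often.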